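In `O=[C:3]([CH:4]=[N+:7]=[N-:1])[CH2:6]Cc1ccc(Cl)cc1>>[N:1]#[N:7].O=[C:3]=[CH:4][CH2:6]Cc1ccc(Cl)cc1`, C6-C4 has to be made, and C6-C3 and C4-N7 have to be broken. As drawn, from left to right, this step is a Wolff rearrangement. The left side is one molecule, the diazo ketone `[N-:1]=[N+:7]=[CH:4][C:3](=O)[CH2:6]Cc1ccc(Cl)cc1`. C3 is the carbonyl carbon, bonded to the oxygen, to C4 and to C6. C4 carries one hydrogen and is drawn with a double bond to N7, which has the formal plus charge. N7 has a double bond to N1, which has the formal minus charge. C6 is a methylene carbon, and one further methylene links it to a benzene ring with a chlorine para to the chain. The right side is two molecules. One is dinitrogen, `[N:1]#[N:7]`, made of N7 and N1, now joined by a triple bond. The other is the ketene `O=[C:3]=[CH:4][CH2:6]Cc1ccc(Cl)cc1`. C6 passes from C3 to C4, and C3-C4 rises to a double bond. C3 now has two neighbours, the oxygen and C4, with a double bond to each. C4 has three: C3, C6 and its hydrogen. Both products are drawn with no formal charge on any atom. A reaction energy is the difference between the separate, relaxed molecules of the two sides; all energies are electronic energies in the gas phase; one set of geometries, optimised at B3LYP-D3(BJ)/def2-SVP, serves both levels. At M06-2X/def2-TZVP this step's reaction energy is -30.5 kcal/mol; at ωB97M-V/def2-TZVP it is -31.8 kcal/mol, a shift of -1.3 kcal/mol. In this class, with 110 steps counted, the shift has its median at -1.4 kcal/mol; -1.6 kcal/mol to -1.2 kcal/mol holds eight of ten; this step is among those counted and lies inside that span. For a further step in this class, the reaction energy at ωB97M-V/def2-TZVP is estimated as the one at M06-2X/def2-TZVP less 1.4 kcal/mol; 0.2 kcal/mol is the margin, as far as that span reaches from the median; that margin is on the change of level alone. Worked on this step, -30.5 kcal/mol less 1.4 kcal/mol makes -31.9 kcal/mol; the calculation at ωB97M-V/def2-TZVP has -31.8 kcal/mol; the difference, 0.1 kcal/mol, is inside the margin.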